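The forecaster thought at once of a six-membered ring closed from a four-carbon unit and a carbonyl group. The structures support that reading as drawn. Partner A is `[CH2:6]=[CH:7][C:1](=[CH2:3])Cl`, which bears C1, C3, C6 and C7, and partner B is `[O:2]=[CH:8]c1cccs1`, which bears O2 and C8. In `Cl[C:1]([CH:7]=[CH2:6])=[CH2:3]` the chlorine sits on C1, and the two methylene ends are C3 and C6. In `c1csc([CH:8]=[O:2])c1` the aldehyde carbon C8 carries the thiophene ring. Two bonds form, C6-C8 and C3-O2, and the product `Cl[C:1]1=[CH:7][CH2:6][C@H:8](c2cccs2)[O:2][CH2:3]1` is a six-membered ring that holds one oxygen atom.

The forecaster reasoned that the two new bonds would differ in nature. It reasoned that the carbonyl oxygen should be a poor nucleophile toward this carbon chain, and that the carbonyl carbon should be the electrophilic end. The carbon-carbon bond was therefore expected to be the more advanced of the two, while the carbon-oxygen bond was expected to remain long. The forecaster argued that the chlorine next to C3 would weaken the oxygen end of the attack further. It reasoned also that the thiophene ring would stabilise charge building up at C8. For the barrier, the forecaster judged that neither molecule would be activated, so it expected a climb above that of an all-carbon cycloaddition. The forecaster weighed both bonds against each other and concluded that the transition state should be central.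

The geometry of the saddle point comes next; there the reacting atoms form a ring of six atoms, in the endo arrangement. At the carbon-carbon contact the optimised structure has C6-C8 at 2.11 Å at the transition state, against C6-C8 at 1.53 Å at the product end of the path. The blind forecast of 2.02 Å for C6-C8 at the transition state came out 0.09 Å too short, which counts as a hit. The contact to oxygen is the other question of distance: the same structure shows C3-O2 at 1.92 Å, to be set beside C3-O2 at 1.41 Å at the product end of the path. On this distance, the blind forecast of 2.50 Å for C3-O2 at the transition state came out 0.58 Å too long.

Lengths of bonds between different elements are awkward to set side by side, and bond orders give a common scale. Here bond orders are Wiberg bond orders in the IAO basis and charges are IAO charges, at B3LYP-D3(BJ)/def2-SVP. On that scale the bond order of C6-C8 at the transition state, 0.43, and that of C3-O2, 0.44, are about the same. The four bonds of the ring that only change their order can be read in the same way: the analysis gives a C7-C1 bond order of 1.42 at the transition state and a C6-C7 bond order of 1.41, and then a C1-C3 bond order of 1.39 and a C8-O2 bond order of 1.38. Expressed as progress, the two forming bonds have made 44% of their change in bond order on average. As to where the saddle point lies between the two sides, the blind forecast that the transition state would be central holds: this is a central transition state.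

Charge moves between the two molecules as well: partner A has given up 0.17 e of charge at the transition state. The frontier orbitals name the pairing involved, since the gap from the HOMO of partner B to the LUMO of partner A at B3LYP-D3(BJ)/def2-SVP, 5.8 eV, is larger than the gap from the HOMO of partner A to the LUMO of partner B at B3LYP-D3(BJ)/def2-SVP, 4.7 eV.

What remains is the height of the saddle point. For what follows, energies are given in electronic energy at M06-2X/def2-TZVP//B3LYP-D3(BJ)/def2-SVP in the gas phase, unless something else is named, and a barrier is counted from the separated molecules. The choice of functional matters for this number: the barrier in electronic energy above the separated molecules in the gas phase, always with the saddle point and the minima on both sides as optimised at B3LYP-D3(BJ)/def2-SVP, comes to 22.9 kcal/mol at B3LYP-D3(BJ)/def2-SVP, 32.1 kcal/mol at B3LYP/6-31G(d), 20.7 kcal/mol at PBE0-D3(BJ)/def2-SVP, 26.3 kcal/mol at ωB97X-D/def2-SVP and 28.1 kcal/mol at M06-2X/def2-TZVP. Across the whole step the calculation finds a reaction energy of -23.1 kcal/mol in electronic energy between the separate, relaxed molecules of the two sides at M06-2X/def2-TZVP//B3LYP-D3(BJ)/def2-SVP in the gas phase. Returning to the reference level, the climb comes out as a 28.1 kcal/mol barrier in electronic energy above the separated molecules at M06-2X/def2-TZVP//B3LYP-D3(BJ)/def2-SVP in the gas phase. The blind forecast of 28.0 kcal/mol for the barrier in electronic energy above the separated molecules at M06-2X/def2-TZVP//B3LYP-D3(BJ)/def2-SVP in the gas phase came out 0.1 kcal/mol too low, which counts as a hit.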